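How high is the barrier of the step drawn here, and what do the reacting atoms look like at its top? The reaction is `n1(-c2ccc(C(c3c(C)n[c:4]([O-:8])[nH]3)=O)cc2)cc(nc1)C.C[CH2:5][Br:7]>>c1c(-n2cc(C)nc2)ccc(C(=O)c2[nH][c:4](nc2C)[O:8][CH2:5]C)c1.[Br-:7]`. In kind, the step is a halide displacement at carbon by an aryloxide.

Read the left side with care. The substrate holds a five-membered ring with two nitrogens, and that ring carries a methyl group and a ketone carbonyl that links it to a benzene ring. C4 in that ring is bonded to both ring nitrogens, and O8 on C4 bears the formal negative charge. In the bromoethane, C5 carries a methyl group and Br7. The drawing asks for this much: O8-C5 forms and C5-Br7 breaks, in the same step, and Br7 appears on the right as bromide.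

The drawing leaves several things open. How long are these two bonds at the transition state? How much bond does each of them represent there? What angle do O8, C5 and Br7 make? Which partner gives up charge?

Take the lengths in three pictures. The bromoethane shows C5-Br7 measuring 1.98 Å at the path's reactant end. And at the transition state? The calculation yields O8-C5 of length 2.01 Å and C5-Br7 at 2.51 Å at the transition state. The product holds an O8-C5 distance of 1.47 Å at the path's product end. Around C5, the geometry has O8-C5-Br7 at 163° at the transition state.

Do lengths alone tell how much bond is present? A sceptic wants a second measure, and its meaning has to be clear: bond orders (Wiberg) and charges were computed with GFN2-xTB. For the two reacting bonds the optimised structure comes with a bond order of 0.33 for O8-C5 in the transition structure and a bond order of 0.50 for C5-Br7. C4-O8 is drawn single on both sides. What does the calculation say of it? This bond carries a bond order of 1.38 for C4-O8.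

Which way does charge go between the partners? The substrate has given up charge at the saddle point, and the bromoethane has taken up charge at the transition state.

Now back to the opening question. Geometries and energies were taken from OrbMol v2, a neural network potential. For the energies, barriers start from the separated molecules, as gas-phase free energy (Grimme's treatment of low modes, 298 K, 1 atm), unless noted. This step has a barrier that comes to 19.5 kcal/mol. And how do the two sides of the drawing compare? The step carries a reaction energy that comes to 4.7 kcal/mol between the isolated, relaxed molecules of the two sides. The path began from one initial conformer. The potential mimics ωB97M-V/def2-TZVPD. In a polar solvent, which stabilises the halide ion, such an alkylation as a rule runs downhill; the uphill reaction energy holds for the gas phase.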